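On seeing the two structures, the forecaster thought of a cycloaddition in which two new sigma bonds would close a five-membered ring. It reasoned that nothing would have to break and that the multiple bonds of both molecules would simply be redistributed. Before we go on, let us fix the names on the board: partner A is `C[CH:4]=[N+:6]=[N-:8]`, which bears C4, N6 and N8, and partner B is `C[C:9]1=[CH:1]C1`, which bears C1 and C9. As drawn, C4 carries a methyl group and a hydrogen, N6 sits in the middle of the three-atom unit, and N8 is its terminal nitrogen. In the other molecule C1 bears only a hydrogen, C9 bears a methyl group, and the two share a three-membered ring with a methylene carbon. In the product `C[C@@H]1N=N[C@@]2(C)C[C@@H]12` that small ring is still there, now fused to the new ring that holds both nitrogens.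

Now the rest of the forecast. The forecaster reasoned that the diazo carbon would be the nucleophilic end and would seek the ring carbon that has no methyl group. It thought that the methyl group on the other ring carbon would slow the closure of the nitrogen-carbon bond. The carbon-carbon distance at the saddle point was therefore expected to be the shorter of the two, and the nitrogen-carbon distance was expected to be longer. The forecaster argued that the three-membered ring should be unusually reactive toward such a partner and that the reaction should be strongly downhill. It inferred that the saddle point would come early, with both new bonds still long. On the energy, the forecaster assumed that the electronic cost would be small. It expected that ordering two molecules into one geometry would make the free-energy barrier from the complex considerably larger than that.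

So much for reasoning from the drawing; we turn to the optimised saddle point, where the reacting atoms form a ring of five atoms. We begin with the carbon-carbon contact, and the geometry has C4-C1 measuring 2.31 Å at the transition state. The forecast of 2.25 Å for C4-C1 came out 0.06 Å too short, which counts as a hit. For scale we write beside it the finished bond, C4-C1 measuring 1.52 Å at the product end of the path. The other contact runs from the terminal nitrogen to the methyl-bearing carbon, and here we find N8-C9 measuring 2.43 Å at the transition state. On this distance, the forecast of 2.55 Å for N8-C9 came out 0.12 Å too long, which counts as a hit. The finished ring shows N8-C9 measuring 1.46 Å at the product end of the path.

Lengths are one way of asking how far the bonds have come; bond orders are another, and for these we need a convention: charges are IAO charges and bond orders are Wiberg bond orders in the IAO basis, at B3LYP-D3(BJ)/def2-SVP. Counted that way, C4-C1 has covered 27% of the way to its product bond order at the transition state, and N8-C9 has covered 20% of the way to its product bond order. Over the pair, the two forming bonds have made 23% of their change in bond order on average. As to where on the path this saddle point lies, the blind forecast that the transition state would be early holds: this is an early transition state.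

What remains on the board is the height of the climb. We state our convention once: the level is ωB97M-V/def2-TZVP//B3LYP-D3(BJ)/def2-SVP in the gas phase and the energies are given in free energy (low modes after Grimme, 1 M), unless something else is named; a barrier is counted from the complex of the two partners. At the far end of the path the calculation gives a -55.1 kcal/mol reaction energy in free energy (low modes after Grimme, 1 M) between the minima at the two ends of the path at ωB97M-V/def2-TZVP//B3LYP-D3(BJ)/def2-SVP in the gas phase. The climb itself comes out as a 15.4 kcal/mol barrier in free energy (low modes after Grimme, 1 M) above the complex of the two partners at ωB97M-V/def2-TZVP//B3LYP-D3(BJ)/def2-SVP in the gas phase. The blind forecast of 16.0 kcal/mol for the barrier in free energy (low modes after Grimme, 1 M) above the complex of the two partners at ωB97M-V/def2-TZVP//B3LYP-D3(BJ)/def2-SVP in the gas phase came out 0.6 kcal/mol too high, which counts as a hit.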